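The bonds to be made and broken are read from `C[N+:8](C)([C@H:4](C1CC1)[CH:2]=[CH2:6])[O-:1]>>C[N:8](C)[O:1][CH2:6]/[CH:2]=[CH:4]/C1CC1`: C6-O1 forms and C4-N8 breaks. As drawn, from left to right, this step is a [2,3]-Meisenheimer rearrangement of an allylic amine oxide. In the reactant, N8 bears a formal positive charge and carries two methyl groups, O1 and C4; O1 bears a formal negative charge and has no other partner. C4 is a stereocentre with one hydrogen, a cyclopropyl group and a vinyl group, whose inner carbon is C2 and whose terminal methylene is C6. The C6-C2 bond drops to a single bond and the C2-C4 bond rises to a double bond. In the product, O1 stands between N8 and C6, and both formal charges are gone, with N8 a neutral amine nitrogen. C6 is now a methylene group bonded to O1 and C2. The double bond between C2 and C4 is drawn trans, with the cyclopropyl group on C4 and C6 on C2 at opposite sides, and C4, a doubly bonded carbon bearing one hydrogen, is no longer a stereocentre. Every barrier is taken from the reactant at its lowest located minimum; nothing was optimised in a solvent model: the gas-phase geometries are kept, and the energy in such a model is computed on them as they are; all barriers rest on electronic energies from B3LYP-D3(BJ)/def2-SVP. This step's barrier is 13.5 kcal/mol in a conductor-like polarizable continuum model of acetonitrile and 12.2 kcal/mol in the SMD (solvation model based on density) continuum model of acetonitrile; that makes a shift of -1.3 kcal/mol. Across the 89 steps counted in this class, the same change of model shifts the barrier by -1.0 kcal/mol in the median, and by -1.5 kcal/mol to -0.8 kcal/mol in eight of ten; this step belongs to those counted and lies within that span. Where a further step of this class comes in, the barrier in the SMD model of acetonitrile is estimated as the one in the conductor-like model of acetonitrile less 1.0 kcal/mol; the margin that goes with the estimate is 0.5 kcal/mol, the span's greatest distance from the median; what the margin covers is the shift's spread among the counted steps, not a model's error. For the step at hand, 13.5 kcal/mol less 1.0 kcal/mol gives 12.5 kcal/mol, beside 12.2 kcal/mol computed in the SMD model of acetonitrile; the gap, 0.3 kcal/mol, lies inside the margin; without the 1.0 kcal/mol of the rule the gap is 1.3 kcal/mol. On the same geometries the more reliable ωB97M-V/def2-TZVP puts this step's gas-phase barrier 11.0 kcal/mol higher than B3LYP-D3(BJ)/def2-SVP does.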